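What exactly changes at the atoms of this ring?

Look at the groups on the reacting atoms in `C[C:5]1(C)[N:6]=[N:4][C:3]2(CCCC2)[S:8]1>>C[C:5](C)=[S+:8][C-:3]1CCCC1.[N:6]#[N:4]`: two methyl groups sit on C5, C3 is the spiro carbon shared with a cyclopentane ring, and no substituent sits on N6 or N4.

As drawn, from left to right, this step is a loss of dinitrogen from a 2,5-dihydro-1,3,4-thiadiazole to a reactive thiocarbonyl ylide, which goes on to a thiirane in the Barton-Kellogg olefination.

On the left stands one neutral molecule, `C[C:5]1(C)[N:6]=[N:4][C:3]2(CCCC2)[S:8]1`, whose five-membered ring runs through C5, N6, N4, C3 and S8. Inside that ring, N6 and N4 are joined by a double bond, N6 holds C5, and N4 holds C3. On the right stand two molecules. One is `[N:6]#[N:4]`, dinitrogen, made of N6 and N4 alone. The other, `C[C:5](C)=[S+:8][C-:3]1CCCC1`, holds all the remaining atoms, with S8 as the one link between C5 and C3.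

Two bonds are gone on the product side: C5-N6 breaks and N4-C3 breaks. No new bond joins atoms that were apart on the left. C5-S8 rises to a double bond, and N6-N4 rises to a triple bond. C5 and C3 each have four bonded neighbours on the left and three on the right. The drawing of the right side puts a formal positive charge on S8 and a formal negative charge on C3, both within one molecule whose net formal charge is zero.

The level is B3LYP-D3(BJ)/def2-SVP in the gas phase, for geometries and harmonic frequencies too; throughout this class one molecule becomes two; both reaction energies are taken between the separate, relaxed molecules of the two sides, the reactant side's energy being taken off the product side's; each species counts as an ideal gas at 1 atm, 298.15 K. For this step the calculation gives a reaction energy of 18.9 kcal/mol in electronic energy and of 3.4 kcal/mol in free energy: its correction is -15.5 kcal/mol. One molecule ends as two, so vibration has turned into free motion: the entropy term alone comes to -12.5 kcal/mol; the rest of the correction, -3.0 kcal/mol, is zero-point energy and thermal enthalpy. Leaving the class aside and counting all 8,144 computed steps in which one molecule becomes two, none larger than 24 non-hydrogen atoms, the correction has a median of -15.1 kcal/mol, and four in five lie between -17.1 kcal/mol and -13.3 kcal/mol; where no class is known, take 15.1 kcal/mol off the electronic reaction energy and keep a margin of 2.0 kcal/mol. That margin comes from the steps counted, most of which lose a small molecule, and does not hold for every class: many steps that split a molecule take off about 18 kcal/mol. In this one class 31 steps are counted: median correction -15.2 kcal/mol, four fifths of them between -16.4 kcal/mol and -14.6 kcal/mol; this step's own correction lies inside that range. For a further step of the class: take 15.2 kcal/mol off its electronic reaction energy to obtain the one in free energy; margin 1.2 kcal/mol, as far as that range reaches from the median; such a margin covers the correction alone and says nothing of how accurate either reaction energy is. For this step the count of molecules alone leads to 3.8 kcal/mol, the calculation to 3.4 kcal/mol: a gap of 0.4 kcal/mol, inside the count's margin of 2.0 kcal/mol. The class's rule on this step: 18.9 kcal/mol less 15.2 kcal/mol gives 3.7 kcal/mol, 0.3 kcal/mol from the computed 3.4 kcal/mol, inside the class's margin of 1.2 kcal/mol; here the class's rule comes nearer. B3LYP-D3(BJ)/def2-SVP puts this step's electronic reaction energy too high: on the same geometries ωB97M-V/def2-TZVP gives +16.0 kcal/mol.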